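`N#Cc1ccc([C:5]2=[C:3](C#N)[C@@H:9]3O[C@H:2]2[CH:6]=[CH:1]3)cc1`

The bonds at issue are C2-C5 and C9-C3, in the reaction as drawn: `N#Cc1ccc([C:5]2=[C:3](C#N)[C@@H:9]3O[C@H:2]2[CH:6]=[CH:1]3)cc1>>N#Cc1ccc([C:5]#[C:3]C#N)cc1.o1[cH:2][cH:6][cH:1][cH:9]1`. As drawn, from left to right, this step is a retro-Diels-Alder loss of an alkyne from a 7-oxanorbornadiene to a furan. The left side is one bicyclic molecule. C2 and C9 are its bridgehead carbons, each carrying one hydrogen, and three bridges join them: a single oxygen atom, the pair C5 and C3, and the pair C6 and C1. The right side holds two molecules: furan, a ring of five atoms of which one is oxygen, and an acyclic alkyne. C2-C5 breaks, and C9-C3 breaks. Those two cuts release the pair C5 and C3 as a separate molecule, and no bond forms between atoms that are unbonded on the left. C3-C5, drawn double on the left, rises to a triple bond. With the furan written in localised bonds, C2-C6 rises to a double bond, C1-C9 rises to a double bond, and C6-C1 drops to a single bond. C5 carries a phenyl ring with a cyano group para to C5, and C3 carries a cyano group of its own. These are the two substituents of the alkyne, one at each end. The furan carries no substituent. C2 and C9 are stereocentres on the left, and the right side has none. Each reaction energy is the difference between the separate, relaxed molecules of the two sides: what the product side has, less what the reactant side has; throughout this class one molecule becomes two; the level is B3LYP-D3(BJ)/def2-SVP in the gas phase, for geometries and harmonic frequencies too; 298.15 K, every species an ideal gas at 1 atm. The correction of this step is -15.9 kcal/mol: its reaction energy is 14.3 kcal/mol in electronic energy and -1.6 kcal/mol in free energy. One molecule ends as two, so vibration has turned into free motion: the entropy term alone comes to -13.8 kcal/mol; the rest of the correction, -2.1 kcal/mol, is zero-point energy and thermal enthalpy. Over all 8,144 computed steps in which one molecule becomes two, whatever their class, none larger than 24 non-hydrogen atoms, the corrections centre on a median of -15.1 kcal/mol, with four in five between -17.1 kcal/mol and -13.3 kcal/mol; for a step whose class is not counted, that gives: electronic reaction energy less 15.1 kcal/mol, margin 2.0 kcal/mol. That margin comes from the steps counted, most of which lose a small molecule, and does not hold for every class: many steps that split a molecule take off about 18 kcal/mol. Within the class, over 242 counted steps, the correction has its median at -15.6 kcal/mol; -17.3 kcal/mol to -14.8 kcal/mol holds four of five; this step's own correction lies inside that range. On a further step of the class the estimate of the reaction energy in free energy is its electronic reaction energy less 15.6 kcal/mol, give or take 1.7 kcal/mol (how far that range reaches from its median); neither margin says how accurate a reaction energy is at this level: each measures the spread of the correction. This step by the coarser rule: -0.8 kcal/mol, against -1.6 kcal/mol from the calculation, a gap of 0.8 kcal/mol, inside that rule's margin of 2.0 kcal/mol. The class's rule on this step: 14.3 kcal/mol less 15.6 kcal/mol gives -1.3 kcal/mol, 0.3 kcal/mol from the computed -1.6 kcal/mol, inside the class's margin of 1.7 kcal/mol; the nearer estimate is the class's. B3LYP-D3(BJ)/def2-SVP puts this step's electronic reaction energy too low: on the same geometries ωB97M-V/def2-TZVP gives +18.4 kcal/mol. In free energy that makes +2.5 kcal/mol, so the sign there depends on the level.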